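`CC(=O)/[CH:3]=[CH:7]/[CH:1]=[CH2:4].C1CC([CH:9]=[O:8])C1`

The question is how high the barrier of this step stands at each of several levels of theory, when all of them use one set of optimised structures.

An acetyl group sits on C3, one end of the carbon chain C3, C7, C1, C4, and the other end, C4, is a methylene end. A cyclobutyl group sits on C9, the aldehyde carbon that carries O8. The reaction as drawn is `CC(=O)/[CH:3]=[CH:7]/[CH:1]=[CH2:4].C1CC([CH:9]=[O:8])C1>>CC(=O)[C@H:3]1[CH:7]=[CH:1][CH2:4][O:8][C@@H:9]1C1CCC1`. As drawn, from left to right, this step is a hetero-Diels-Alder reaction of a diene with a heterodienophile.

Two bonds form, C3-C9 and C4-O8, and a six-membered ring closes through C3, C7, C1, C4, O8 and C9. C3-C7 drops to a single bond, C7-C1 rises to a double bond, C1-C4 drops to a single bond and C9-O8 drops to a single bond. The saddle point and the minima on both sides were optimised at B3LYP-D3(BJ)/def2-SVP, and every other level is a single-point energy on those structures. At the saddle point the reacting atoms form a ring of six atoms, and the transition state is exo, with the acetyl carbonyl group s-trans to the reacting C3-C7 double bond. How high is the barrier at the level that produced these structures, what do the other levels give on them, and how large is each shift?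

What follows is electronic energy at B3LYP-D3(BJ)/def2-SVP in the gas phase, with each barrier counted from the separated molecules, wherever nothing else is named. The calculation gives a 19.8 kcal/mol barrier at B3LYP-D3(BJ)/def2-SVP in the gas phase, in electronic energy, above the separated molecules. Next in line, the dispersion term is left off, which yields a 29.9 kcal/mol barrier at B3LYP/def2-SVP//B3LYP-D3(BJ)/def2-SVP in the gas phase, in electronic energy, above the separated molecules. The next level on the same basis set brings another functional, and its result is a 23.2 kcal/mol barrier at ωB97X-D/def2-SVP//B3LYP-D3(BJ)/def2-SVP in the gas phase, in electronic energy, above the separated molecules. The last level brings another functional and another basis set, and with it the step has a 23.9 kcal/mol barrier at M06-2X/def2-TZVP//B3LYP-D3(BJ)/def2-SVP in the gas phase, in electronic energy, above the separated molecules.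

Now the reaction energies, in the same order of levels. The step from the two reactants to the ring carries a -22.0 kcal/mol reaction energy at B3LYP-D3(BJ)/def2-SVP in the gas phase, in electronic energy, between the separate, relaxed molecules of the two sides. Beside it stands a -13.4 kcal/mol reaction energy at B3LYP/def2-SVP//B3LYP-D3(BJ)/def2-SVP in the gas phase, in electronic energy, between the separate, relaxed molecules of the two sides. The third entry is a -28.6 kcal/mol reaction energy at ωB97X-D/def2-SVP//B3LYP-D3(BJ)/def2-SVP in the gas phase, in electronic energy, between the separate, relaxed molecules of the two sides. The fourth entry is a -24.2 kcal/mol reaction energy at M06-2X/def2-TZVP//B3LYP-D3(BJ)/def2-SVP in the gas phase, in electronic energy, between the separate, relaxed molecules of the two sides.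

What remains is the size of each shift against the level of the geometry. The dispersion term comes first: at B3LYP-D3(BJ)/def2-SVP, in electronic energy, the D3(BJ) dispersion term lowers the barrier, counted from the separated molecules, by 10.1 kcal/mol. For the next level, going from B3LYP-D3(BJ)/def2-SVP to ωB97X-D/def2-SVP//B3LYP-D3(BJ)/def2-SVP, in electronic energy in the gas phase, raises the barrier, counted from the separated molecules, by 3.4 kcal/mol. For the last one, going from B3LYP-D3(BJ)/def2-SVP to M06-2X/def2-TZVP//B3LYP-D3(BJ)/def2-SVP, in electronic energy in the gas phase, raises the barrier, counted from the separated molecules, by 4.1 kcal/mol.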